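Start with the drawing, because everything you need for the first step of the reasoning stands in it: `[N-:4]=[N+:7]=[O:5].COC(OC)[C:6](C)=[CH2:9]>>COC(OC)[C@:6]1(C)[O:5][N:7]=[N:4][CH2:9]1`. On the left you have a chain of three atoms, N4, N7 and O5, with a negative formal charge on N4 and a positive one on N7. On the right you have a carbon-carbon double bond with two quite different ends. C9 is a bare methylene end. C6 carries a methyl group and also a carbon bearing two methoxy groups. What has to happen at these atoms? O5-C6 forms at the substituted end, and N4-C9 forms at the methylene end, so a ring of five atoms closes. C6-C9 drops to a single bond, and O5-N7 drops to a single bond. As drawn, from left to right, this step is a 1,3-dipolar cycloaddition of nitrous oxide to an alkene.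

How high is the barrier of this step? And what exactly do you mean by "the barrier"? One saddle point can carry several correct numbers, so let us fix our starting convention: the setting, unless another is named: electronic energy, ωB97M-V/def2-TZVP//B3LYP-D3(BJ)/def2-SVP, the gas phase; a barrier is measured from the separated molecules. For this saddle point the calculation gives a barrier of 27.0 kcal/mol at ωB97M-V/def2-TZVP//B3LYP-D3(BJ)/def2-SVP in the gas phase, in electronic energy, above the separated molecules.

Now walk through the kinds of energy, one at a time. What about zero-point energy? That term brings us to a barrier of 27.9 kcal/mol at ωB97M-V/def2-TZVP//B3LYP-D3(BJ)/def2-SVP in the gas phase, in electronic energy with zero-point energy, above the separated molecules. Enthalpy comes next, with a barrier of 27.2 kcal/mol at ωB97M-V/def2-TZVP//B3LYP-D3(BJ)/def2-SVP in the gas phase, in enthalpy, above the separated molecules. Then comes free energy, where you find a barrier of 39.0 kcal/mol at ωB97M-V/def2-TZVP//B3LYP-D3(BJ)/def2-SVP in the gas phase, in free energy (harmonic, 1 atm), above the separated molecules. And the treatment of the low modes? The calculation arrives at a barrier of 39.3 kcal/mol at ωB97M-V/def2-TZVP//B3LYP-D3(BJ)/def2-SVP in the gas phase, in free energy (low modes after Grimme, 1 atm), above the separated molecules.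

One choice remains. The standard state of a free energy for dissolved molecules refers each species to a fixed concentration, rather than to a fixed gas pressure. With the harmonic treatment, that choice brings a barrier of 37.1 kcal/mol at ωB97M-V/def2-TZVP//B3LYP-D3(BJ)/def2-SVP in the gas phase, in free energy (harmonic, 1 M), above the separated molecules. With the low modes treated after Grimme, you arrive at a barrier of 37.4 kcal/mol at ωB97M-V/def2-TZVP//B3LYP-D3(BJ)/def2-SVP in the gas phase, in free energy (low modes after Grimme, 1 M), above the separated molecules.

Now keep the structures as they are and change the method instead. What does each level say? On the geometries optimised at B3LYP-D3(BJ)/def2-SVP, the saddle point's and those of the minima on both sides, the barrier in electronic energy above the separated molecules in the gas phase comes to 21.4 kcal/mol at B3LYP-D3(BJ)/def2-SVP, 24.8 kcal/mol at B3LYP/6-31G(d), 26.0 kcal/mol at M06-2X/6-311+G(d,p), 22.0 kcal/mol at PBE0-D3(BJ)/def2-SVP and 27.0 kcal/mol at ωB97M-V/def2-TZVP. Take each one against the level of the geometry. For the first comparison, from B3LYP-D3(BJ)/def2-SVP to B3LYP/6-31G(d)//B3LYP-D3(BJ)/def2-SVP the barrier, counted from the separated molecules, rises by 3.4 kcal/mol; both barriers are in electronic energy in the gas phase. For the second, from B3LYP-D3(BJ)/def2-SVP to M06-2X/6-311+G(d,p)//B3LYP-D3(BJ)/def2-SVP the barrier, counted from the separated molecules, rises by 4.6 kcal/mol; both barriers are in electronic energy in the gas phase. For the third, from B3LYP-D3(BJ)/def2-SVP to PBE0-D3(BJ)/def2-SVP//B3LYP-D3(BJ)/def2-SVP the barrier, counted from the separated molecules, moves by 0.6 kcal/mol, which counts as about the same; both barriers are in electronic energy in the gas phase.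

Where does the step lead, once the ring has closed? The step carries a reaction energy of -3.7 kcal/mol at B3LYP-D3(BJ)/def2-SVP in the gas phase, in electronic energy, between the minima at the two ends of the path. The path ends with a reaction energy of -9.6 kcal/mol at ωB97M-V/def2-TZVP//B3LYP-D3(BJ)/def2-SVP in the gas phase, in electronic energy, between the minima at the two ends of the path.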